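`COc1ccc([C:2]2=[CH:1][C@H:3]3O[C@@H:7]2[CH:5]=[CH:9]3)cc1`

What can be said before any number? Start with the drawing. A para-methoxyphenyl group sits on C2, and C2 is double-bonded to C1, which carries one hydrogen. C3 and C7 are the bridgehead carbons, joined to each other through the ring oxygen. C3 is also bonded to C1 and C9, and C7 to C2 and C5, while C5 and C9 share the second double bond. The step in question is `COc1ccc([C:2]2=[CH:1][C@H:3]3O[C@@H:7]2[CH:5]=[CH:9]3)cc1>>COc1ccc([C:2]#[CH:1])cc1.o1[cH:3][cH:9][cH:5][cH:7]1`. The step drawn here, read from left to right, is a retro-Diels-Alder loss of an alkyne from a 7-oxanorbornadiene to a furan. Two bonds break, C3-C1 and C7-C2. C2 and C1 end as the triple bond of the alkyne, and C3, C9, C5, C7 and the oxygen end as the furan ring.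

The drawing names the bonds but puts no price on them. Two things have to be known: how high the climb is, and how far above the reactant the products lie.

The forecaster reasoned that recovering the furan ring should pay back part of the cost. The forecaster expected the aryl group to conjugate well with the new triple bond. The forecaster argued that exchanging two sigma bonds for two pi bonds would be the price of the step. The forecaster concluded that the fragmentation would be uphill overall. The forecaster reasoned that the barrier should equal that of furan adding to the alkyne plus the uphill cost of this direction.

So how high is the climb? Barriers are counted from the reactant at its lowest located minimum; unless something else is named they are given in electronic energy, in the gas phase, at ωB97M-V/def2-TZVP//B3LYP-D3(BJ)/def2-SVP. For this saddle point the calculation gives a barrier in electronic energy above the reactant at its lowest located minimum at ωB97M-V/def2-TZVP//B3LYP-D3(BJ)/def2-SVP in the gas phase that comes to 41.6 kcal/mol. Concerning that height, the blind forecast of 33.0 kcal/mol for the barrier in electronic energy above the reactant at its lowest located minimum at ωB97M-V/def2-TZVP//B3LYP-D3(BJ)/def2-SVP in the gas phase was 8.6 kcal/mol too low.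

Does the figure depend on where the count begins? The minimum at the reactant end of the path is a starting point of its own, and from there the calculation finds a barrier in electronic energy above the minimum at the reactant end of the path at ωB97M-V/def2-TZVP//B3LYP-D3(BJ)/def2-SVP in the gas phase that comes to 41.4 kcal/mol.

And how much depends on the level of theory? With the saddle point and the minima on both sides kept as optimised at B3LYP-D3(BJ)/def2-SVP, the barrier in electronic energy above the reactant at its lowest located minimum in the gas phase comes to 35.9 kcal/mol at B3LYP-D3(BJ)/def2-SVP, 37.0 kcal/mol at B3LYP-D3(BJ)/6-31G(d), 34.5 kcal/mol at B3LYP-D3(BJ)/def2-TZVP, 42.2 kcal/mol at ωB97X-D/6-311+G(d,p) and 41.6 kcal/mol at ωB97M-V/def2-TZVP. Each of these can be checked against the level of the geometry itself. Take the basis sets of the same functional: in electronic energy in the gas phase, the change from B3LYP-D3(BJ)/def2-SVP to B3LYP-D3(BJ)/6-31G(d)//B3LYP-D3(BJ)/def2-SVP raises the barrier, counted from the reactant at its lowest located minimum, by 1.1 kcal/mol. The next comparison is the triple-zeta basis set, where in electronic energy in the gas phase, the change from B3LYP-D3(BJ)/def2-SVP to B3LYP-D3(BJ)/def2-TZVP//B3LYP-D3(BJ)/def2-SVP lowers the barrier, counted from the reactant at its lowest located minimum, by 1.5 kcal/mol. One change of functional and basis set at once remains to be examined, and there in electronic energy in the gas phase, the change from B3LYP-D3(BJ)/def2-SVP to ωB97X-D/6-311+G(d,p)//B3LYP-D3(BJ)/def2-SVP raises the barrier, counted from the reactant at its lowest located minimum, by 6.2 kcal/mol.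

Where, then, does the step lead? The step ends with a 5.3 kcal/mol reaction energy in electronic energy between the minima at the two ends of the path at B3LYP-D3(BJ)/def2-SVP in the gas phase. The path also carries an 8.4 kcal/mol reaction energy in electronic energy between the minima at the two ends of the path at ωB97M-V/def2-TZVP//B3LYP-D3(BJ)/def2-SVP in the gas phase. Full separation brings a 13.6 kcal/mol reaction energy in electronic energy between the separate, relaxed molecules of the two sides at ωB97M-V/def2-TZVP//B3LYP-D3(BJ)/def2-SVP in the gas phase. The blind forecast of 13.0 kcal/mol for the reaction energy in electronic energy between the separate, relaxed molecules of the two sides at ωB97M-V/def2-TZVP//B3LYP-D3(BJ)/def2-SVP in the gas phase was 0.6 kcal/mol too low, which counts as a hit.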